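The formyl member: `CO[C:7]1=[C:9](C=O)[C@H:2]2CC[C@@H:5]1[C:3]2=[O:4]>>CO[C:7]1=[CH:5]CC[CH:2]=[C:9]1C=O.[C-:3]#[O+:4]`. The acetoxymethyl member: `CO[C:7]1=[C:9](COC(C)=O)[C@H:2]2CC[C@@H:5]1[C:3]2=[O:4]>>CO[C:7]1=[CH:5]CC[CH:2]=[C:9]1COC(C)=O.[C-:3]#[O+:4]`. Each of the two reactions drawn here, read from left to right, is a cheletropic loss of carbon monoxide from a cyclic ketone to a diene.

The two structures differ in one group, the substituent on C9: a formyl group in the formyl member, an acetoxymethyl group in the acetoxymethyl member. Each reactant is a bicyclic ketone built on a six-membered carbon ring, and a one-atom carbonyl bridge spans that ring between opposite corners. The bridge atom is C3, double-bonded to O4 and joined to the ring carbons C2 and C5, each of which bears one hydrogen. One path round the ring from C2 to C5 runs through two methylene groups; the other runs through C9 and C7. C7 carries a methoxy group and is double-bonded to C9. In both members C2-C3 and C5-C3 break, and no bond forms between atoms previously unbonded. C9-C7 drops to a single bond, whereas C2-C9 and C7-C5 each rise to a double bond and C3-O4 rises to a triple bond. C3 and O4 leave as carbon monoxide. The formyl group is attached to C9 through its aldehyde carbon, the acetoxymethyl group through a methylene carbon that holds the acetate oxygen. C9 breaks no bond to a neighbour; it stands next to C2, a carbon that loses its bond to C3. The products are carbon monoxide, the same in both members, and a six-membered ring with two conjugated double bonds, bearing the methoxy group and the unchanged substituent on adjacent carbons.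

Both levels use one set of geometries, optimised at B3LYP-D3(BJ)/def2-SVP; the numbers compared are electronic energies in the gas phase; the zero of both barriers is the reactant at its lowest located minimum; no lower barrier is named where the two lie within 1.0 kcal/mol. At M06-2X/def2-TZVP one finds a barrier of 33.8 kcal/mol for the formyl member and of 32.6 kcal/mol for the acetoxymethyl member; the acetoxymethyl member's is the lower by 1.2 kcal/mol. The formyl member's barrier stands at 36.8 kcal/mol and the acetoxymethyl member's at 35.4 kcal/mol at ωB97M-V/def2-TZVP; the gap is 1.4 kcal/mol, and the lower barrier is the acetoxymethyl member's. The change from M06-2X/def2-TZVP to ωB97M-V/def2-TZVP moves the formyl member's barrier by +3.0 kcal/mol and the acetoxymethyl member's by +2.8 kcal/mol; with its sign, as the acetoxymethyl member's barrier less the formyl member's, the gap reads -1.2 kcal/mol and then -1.4 kcal/mol: a move of 0.2 kcal/mol. For the 320 pairs counted in this class, which 264 reactions make up, 2.4 kcal/mol is the median size of a barrier's move and 0.2 kcal/mol that of a gap's; eight of ten gaps move by 0.4 kcal/mol or less; of the 144 pairs whose gap is called at M06-2X/def2-TZVP, the order at ωB97M-V/def2-TZVP is the same in 123, the reverse in none and too close to call in 21; this pair is one of those counted. Should a further pair of this class come up, the gap at M06-2X/def2-TZVP carries over to ωB97M-V/def2-TZVP as it is, within 0.4 kcal/mol in eight cases of ten; the barriers themselves move at least twice as far: 2.4 kcal/mol in the median against 0.2 kcal/mol; none of these numbers says how accurate either level is. This pair's own move of the gap, 0.2 kcal/mol, lies within the 0.4 kcal/mol that covers eight cases of ten; the pair's order holds: the acetoxymethyl member has the lower barrier at M06-2X/def2-TZVP and at ωB97M-V/def2-TZVP.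

How often such an estimate holds was counted on some computed cases of the class; for further cases it may hold less often.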